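Read off the drawing `[CH2:9]=[NH+:5][CH2-:7].Fc1ccccc1[C:8]#[CH:2]>>Fc1ccccc1[C:8]1=[CH:2][CH2:9][NH:5][CH2:7]1`, the reacting atoms carry few groups. C8, at one end of the triple bond, bears a fluorophenyl ring whose fluorine stands on the ring carbon next to the point of attachment, whereas C2, at the other end, bears a single hydrogen. C7 and C9 are both methylene ends, joined through N5, which bears one hydrogen and a formal positive charge; C7 carries the formal negative charge, and C9 is drawn double-bonded to N5. The step drawn here, read from left to right, is a 1,3-dipolar cycloaddition of an azomethine ylide to an alkyne. Partner A is `[CH2:9]=[NH+:5][CH2-:7]`, which bears N5, C7 and C9, and partner B is `[CH:2]#[C:8]c1ccccc1F`, which bears C2 and C8.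

Two bonds form, C9-C2 and C7-C8, and they close a ring of five atoms: C2, C8, C7, N5 and C9. In the product C9-N5 drops to a single bond, and C2-C8 is a double bond in the ring. The fluorophenyl ring stays on C8, now a ring carbon.

From these structures the forecaster judged partner A to be a high-lying, strongly nucleophilic dipole and partner B an essentially unactivated alkyne. The forecaster reasoned that the occupied orbital of partner A would attack the empty orbital of partner B, and that this pairing would set the barrier above the complex. The forecaster argued that the aryl group would shield C8 and that the open terminal carbon C2 should be the first to bond. It expected C9-C2 to be the shorter and the further advanced forming bond at the transition state, with C7-C8 lagging because of the aryl group.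

What does the saddle point look like? The optimised structure has a single imaginary frequency of 262i cm-1 and lengths of 2.44 Å for C9-C2 and 2.63 Å for C7-C8 at the transition state. The forecast of 2.20 Å for C9-C2 turned out 0.24 Å too short. The forecast of 2.40 Å for C7-C8 turned out 0.23 Å too short. The finished ring, by comparison, has C9-C2 measuring 1.51 Å at the product end of the path and C7-C8 measuring 1.53 Å.

The charges are IAO charges and the bond orders are of Wiberg's kind, in the IAO basis, at B3LYP-D3(BJ)/def2-SVP. In these terms the saddle point has C9-C2 with a bond order of 0.23 at the transition state and C7-C8 with a bond order of 0.15. For the bonds that the two partners bring along, the same structure has C2-C8 with a bond order of 2.61, C9-N5 with a bond order of 1.34 and N5-C7 with a bond order of 1.40. Counted as progress, C9-C2 has covered 22% of the way to its product bond order, and C7-C8 has covered 15% of the way to its product bond order. The two forming bonds have made 18% of their change in bond order on average, and this is an early transition state. The blind forecast that C9-C2 would be further along than C7-C8 at the transition state has the numbers leaning in its favour: they put C9-C2 ahead, though not by enough on every measure for a firm call.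

How high is the climb, and what does it cost to bend each partner into shape? What follows is electronic energy at ωB97M-V/def2-TZVP on geometries from B3LYP-D3(BJ)/def2-SVP in the gas phase, with each barrier counted from the complex of the two partners, wherever nothing else is named. On the cost of bending, the electronic distortion energy of partner A at B3LYP-D3(BJ)/def2-SVP in the gas phase, 3.9 kcal/mol, and that of partner B, 4.8 kcal/mol, are about the same. Against these costs stands an electronic interaction energy of -11.6 kcal/mol between the two distorted partners at the transition state at B3LYP-D3(BJ)/def2-SVP in the gas phase. The climb itself comes out as a 5.1 kcal/mol barrier in electronic energy above the complex of the two partners at ωB97M-V/def2-TZVP//B3LYP-D3(BJ)/def2-SVP in the gas phase. The blind forecast of 10.0 kcal/mol for the barrier in electronic energy above the complex of the two partners at ωB97M-V/def2-TZVP//B3LYP-D3(BJ)/def2-SVP in the gas phase turned out 4.9 kcal/mol too high. The path ends with a reaction energy of -82.0 kcal/mol in electronic energy between the minima at the two ends of the path at ωB97M-V/def2-TZVP//B3LYP-D3(BJ)/def2-SVP in the gas phase.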